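`COC(=O)[C:8](C#N)=[N+:6]=[N-:9].N#CC[CH:7]=[CH2:4]`

Let us start with the bonds. Two new bonds have to be made: C8-C7 forms and N9-C4 forms. No bond of the drawing is broken outright. You can check that on the whole reaction, written with labels on the reacting atoms: `COC(=O)[C:8](C#N)=[N+:6]=[N-:9].N#CC[CH:7]=[CH2:4]>>COC(=O)[C@:8]1(C#N)[N:6]=[N:9][CH2:4][C@@H:7]1CC#N`.

Who are the partners? The one is `COC(=O)[C:8](C#N)=[N+:6]=[N-:9]`. Here C8 carries a methyl ester group and a cyano group, and it is joined to N6, which bears the formal positive charge. N9 sits at the end of the chain with the formal negative charge. The other partner is `N#CC[CH:7]=[CH2:4]`, an alkene whose inner carbon C7 carries a cyanomethyl group, while C4 is the methylene end.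

Now read the product, `COC(=O)[C@:8]1(C#N)[N:6]=[N:9][CH2:4][C@@H:7]1CC#N`. C8 is bonded to C7 and N9 to C4, so a ring has closed. Go round it: C8, N6, N9, C4, C7. That is a ring of five atoms as drawn. What happens to the old multiple bonds? C8-N6 drops to a single bond. C7-C4 drops to a single bond as well. Both C8 and C7 come out as stereocentres.

Three things are open. How high is the barrier? Where on the path does the transition state lie? And do all these bonds change in one go, or is there a pause on the way?

Before you walk the path, two conventions. On the bonding measures, by bond order is meant the Wiberg bond order in the IAO basis, by charge the IAO charge. On the energies, unless something else is named, an energy here is an electronic energy at B3LYP-D3(BJ)/def2-SVP in the gas phase, and a barrier is counted from the complex of the two partners.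

Now set out from the reactant end. What do you look at? The two gaps that have to close, between C8 and C7 and between N9 and C4, and the energy that goes with them. The calculation finds that at 27% of the stretch of the path in which the bonds change the electronic energy at B3LYP-D3(BJ)/def2-SVP in the gas phase is 20.0 kcal/mol above the complex of the two partners, with C8-C7 at 2.48 Å (bond order 0.15), N9-C4 at 2.25 Å (0.20).

Where is the top? In the computed path, the transition state lies at 47% of the stretch of the path in which the bonds change. At that saddle point the reacting atoms form a ring of five atoms, with the ester carbonyl group turned s-trans to the C8-N6 bond. As for its character, judged by how far the bond changes have come, the transition state is central.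

How high is it, then? The path has a barrier in electronic energy above the complex of the two partners at B3LYP-D3(BJ)/def2-SVP in the gas phase that comes to 23.9 kcal/mol. A second energy evaluation on the same geometries yields a barrier in electronic energy above the complex of the two partners at ωB97M-V/def2-TZVP//B3LYP-D3(BJ)/def2-SVP in the gas phase that comes to 27.9 kcal/mol.

And the question of a pause? Along the path the bonds change in one stage. For each new bond you can also ask where its own midpoint lies. For the carbon-carbon bond, C8-C7 reaches half of its change at 57% of the stretch of the path in which the bonds change. For the nitrogen-carbon bond, N9-C4 reaches half of its change at 52% of that stretch.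

Now go on to the product end and look at the same two distances once again, and at where the energy stands with respect to the complex you started from. The ring is there in the drawing; what does the path say close to its end? Here at 97% of the stretch of the path in which the bonds change the electronic energy at B3LYP-D3(BJ)/def2-SVP in the gas phase is 3.9 kcal/mol below the complex of the two partners, with C8-C7 at 1.74 Å (bond order 0.86), N9-C4 at 1.55 Å (0.95).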